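`[CH:6]#[N+:4][NH-:2].COC(OC)[C:5]1=[CH:9]CCC1`

The ring of reacting atoms at the saddle point has five members, C6, N4, N2, C5 and C9, and the step that passes through it is drawn as `[CH:6]#[N+:4][NH-:2].COC(OC)[C:5]1=[CH:9]CCC1>>COC(OC)[C@@:5]12CCC[C@@H:9]1[CH:6]=[N:4][NH:2]2`. The step drawn here, read from left to right, is a 1,3-dipolar cycloaddition of a nitrile imine to an alkene.

The structures show what has to change. In `[CH:6]#[N+:4][NH-:2]`, a chain of three heavy atoms, C6 carries one hydrogen and a triple bond to N4; N4 bears the formal positive charge, and N2 carries one hydrogen and the formal negative charge. In `COC(OC)[C:5]1=[CH:9]CCC1`, a five-membered carbocycle holds the double bond C5-C9; C5 carries the dimethoxymethyl group, and C9 carries one hydrogen. Two bonds form: C6-C9 joins the terminal carbon to the ring carbon with the hydrogen, and N2-C5 joins the terminal nitrogen to the substituted ring carbon. C5-C9 drops to a single bond. C6-N4 is drawn as a triple bond on the left and as a double bond on the right. In the product, C5 and C9 are the atoms shared by two rings.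

The saddle point and the minima on both sides were optimised at B3LYP-D3(BJ)/def2-SVP; M06-2X/6-31G(d) and M06-2X/def2-TZVP enter as single points on those structures. How high does the saddle point stand at each of these levels, and how far does the number differ from one level to the next? The level is B3LYP-D3(BJ)/def2-SVP in the gas phase, the energies are given in electronic energy and a barrier is counted from the separated molecules, unless something else is named. The two shifts come first. Going from B3LYP-D3(BJ)/def2-SVP to M06-2X/6-31G(d)//B3LYP-D3(BJ)/def2-SVP, in electronic energy in the gas phase, raises the barrier, counted from the separated molecules, by 1.3 kcal/mol. For the other single point, going from B3LYP-D3(BJ)/def2-SVP to M06-2X/def2-TZVP//B3LYP-D3(BJ)/def2-SVP, in electronic energy in the gas phase, raises the barrier, counted from the separated molecules, by 5.2 kcal/mol. What, then, are the barriers themselves? One set of structures, the saddle point and the minima on both sides as optimised at B3LYP-D3(BJ)/def2-SVP, gives a barrier in electronic energy above the separated molecules in the gas phase of 3.0 kcal/mol at B3LYP-D3(BJ)/def2-SVP, 4.3 kcal/mol at M06-2X/6-31G(d) and 8.2 kcal/mol at M06-2X/def2-TZVP.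

Now the reaction energies, for the same three levels and in the same order. The step from the two molecules to the bicyclic product has a reaction energy of -65.7 kcal/mol in electronic energy between the separate, relaxed molecules of the two sides at B3LYP-D3(BJ)/def2-SVP in the gas phase. The first single point gives a reaction energy of -74.2 kcal/mol in electronic energy between the separate, relaxed molecules of the two sides at M06-2X/6-31G(d)//B3LYP-D3(BJ)/def2-SVP in the gas phase. The other single point gives a reaction energy of -66.5 kcal/mol in electronic energy between the separate, relaxed molecules of the two sides at M06-2X/def2-TZVP//B3LYP-D3(BJ)/def2-SVP in the gas phase.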